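`C[O:7][C:9](=[O:6])[C:3](C)=[C:1](O)O`

Notes to self, methoxy shift step. Two bonds are at stake: C1-O7 forms and C9-O7 breaks. In words, the methoxy oxygen O7 leaves the ester carbon C9 and ends up on C1, the carbon that already carries two hydroxyl groups. The whole step with labels is `C[O:7][C:9](=[O:6])[C:3](C)=[C:1](O)O>>C[O:7][C:1](O)(O)[C:3](C)=[C:9]=[O:6]`.

Reading the reactant `C[O:7][C:9](=[O:6])[C:3](C)=[C:1](O)O`: C3 holds a methyl group, is double-bonded to C1 and single-bonded to C9. In the product `C[O:7][C:1](O)(O)[C:3](C)=[C:9]=[O:6]` this is turned round. C1-C3 drops to a single bond and C9-C3 rises to a double bond. C9 keeps its double bond to O6 as drawn, so C9 now has two double bonds, one on each side. C1 ends with four single bonds, three of them to oxygen.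

At the saddle point the reacting atoms form a ring of four atoms: O7, C9, C3 and C1. The saddle point and the minima on both sides were optimised at B3LYP-D3(BJ)/def2-SVP; the other levels are single points on those structures.

Questions to carry along. How high is the barrier for passing O7 across this ring? How much does the number move when the level changes? Which way does each shift go?

Convention for these notes: energies are given in electronic energy at B3LYP-D3(BJ)/def2-SVP in the gas phase, unless something else is named, and a barrier is counted from the minimum at the reactant end of the path.

Barriers, one level after another: keeping the structures of the saddle point and of the minima on both sides as B3LYP-D3(BJ)/def2-SVP gave them, the barrier in electronic energy above the minimum at the reactant end of the path in the gas phase is 64.2 kcal/mol at B3LYP-D3(BJ)/def2-SVP, 65.3 kcal/mol at M06-2X/def2-TZVP and 61.9 kcal/mol at ωB97M-V/def2-TZVP.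

Now the reaction energies, in the same order of levels. At the geometry's own level the calculation gives a 32.7 kcal/mol reaction energy in electronic energy between the minima at the two ends of the path at B3LYP-D3(BJ)/def2-SVP in the gas phase. Next the calculation gives a 27.4 kcal/mol reaction energy in electronic energy between the minima at the two ends of the path at M06-2X/def2-TZVP//B3LYP-D3(BJ)/def2-SVP in the gas phase. The third value the calculation gives is a 27.6 kcal/mol reaction energy in electronic energy between the minima at the two ends of the path at ωB97M-V/def2-TZVP//B3LYP-D3(BJ)/def2-SVP in the gas phase.

Then the barrier shifts against the geometry's own level. According to the calculation, going from B3LYP-D3(BJ)/def2-SVP to M06-2X/def2-TZVP//B3LYP-D3(BJ)/def2-SVP, in electronic energy in the gas phase, raises the barrier, counted from the minimum at the reactant end of the path, by 1.1 kcal/mol. For the other level the calculation says that going from B3LYP-D3(BJ)/def2-SVP to ωB97M-V/def2-TZVP//B3LYP-D3(BJ)/def2-SVP, in electronic energy in the gas phase, lowers the barrier, counted from the minimum at the reactant end of the path, by 2.3 kcal/mol.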